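`CC[c:4]1o[cH:5][cH:6][cH:2]1.N#C/[CH:9]=[CH:8]\C#N`

Each member of this series pairs a furan bearing one group on C4 with the same alkene, `N#C/[CH:9]=[CH:8]\C#N`, whose carbons C8 and C9 each carry a cyano group and a hydrogen. C4 is a ring carbon bonded to the furan oxygen, and it is one of the two furan carbons that must take up a new bond. C5, the other carbon bonded to that oxygen, carries a hydrogen. The varied group therefore sits directly on a reacting atom. The ethyl member shows the whole change: `CC[c:4]1o[cH:5][cH:6][cH:2]1.N#C/[CH:9]=[CH:8]\C#N>>CC[C@@:4]12O[C@@H:5]([CH:6]=[CH:2]1)[C@@H:8](C#N)[C@H:9]2C#N`. Two bonds form, C4-C9 and C5-C8, and an oxygen-bridged bicycle closes. C2-C6 rises to a double bond, while C4-C2 and C6-C5 drop to a single bond, and C9-C8 drops to a single bond as well. The reacting atoms C4, C2, C6, C5, C8 and C9 form a ring of six atoms at the transition state.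

The members differ in the group attached to C4. The ethyl member, `CC[c:4]1[cH:2][cH:6][cH:5]o1`, joins C4 to a carbon, and the methoxy member, `CO[c:4]1[cH:2][cH:6][cH:5]o1`, joins it to an oxygen. The chloro member, `Cl[c:4]1[cH:2][cH:6][cH:5]o1`, and the bromo member, `Br[c:4]1[cH:2][cH:6][cH:5]o1`, carry a halogen at that carbon. The methylthio member, `CS[c:4]1[cH:2][cH:6][cH:5]o1`, joins C4 to a sulfur, and the acetamido member, `CC(=O)Nc1ccco1`, joins it to a nitrogen that also bears a hydrogen and a carbonyl carbon.

From the structures one would expect a reaction of normal electron demand, since the two cyano groups should make the alkene strongly electron-poor. Whatever raises the electron density of the furan should then lower the barrier, and whatever withdraws density should raise it. The forecaster reasoned that the acetamido group would donate strongly through its nitrogen lone pair and that its amide hydrogen could add a stabilising contact with a cyano nitrogen. It expected the lowest barrier for that member. The methoxy group should come next as a clean, strong donor into the ring. The methylthio group was expected to follow, since its sulfur should donate too but should overlap with the ring less well than oxygen. The ethyl group should be a weak donor and should stand in the middle. The two halogens should withdraw inductively and should give back little through their lone pairs. Bromine should be less electronegative and more polarisable than chlorine, so the forecaster expected the bromo member to sit slightly below the chloro member, which should have the highest barrier of all.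

Unless something else is named, an energy here is an electronic energy at ωB97M-V/def2-TZVP on geometries from B3LYP-D3(BJ)/def2-SVP in the gas phase, and a barrier is counted from the separated molecules. The members are compared by their endo transition states, and the exo ones are left out. The blind forecast that the barriers would rise in the order the acetamido member, the methoxy member, the methylthio member, the ethyl member, the bromo member and the chloro member does not hold: in rising order of the barrier in electronic energy above the separated molecules at ωB97M-V/def2-TZVP//B3LYP-D3(BJ)/def2-SVP in the gas phase: the methoxy member, 11.2 kcal/mol; the ethyl member, 12.3 kcal/mol, and the acetamido member, 13.1 kcal/mol, and the methylthio member, 13.3 kcal/mol, about the same; the chloro member, 14.7 kcal/mol, and the bromo member, 14.8 kcal/mol, about the same. The calculation finds a range of 3.6 kcal/mol between the lowest and the highest value of the barrier in electronic energy above the separated molecules at ωB97M-V/def2-TZVP//B3LYP-D3(BJ)/def2-SVP in the gas phase in the series.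

Where do the products lie relative to the separated molecules? In rising order of the reaction energy in electronic energy between the separate, relaxed molecules of the two sides at ωB97M-V/def2-TZVP//B3LYP-D3(BJ)/def2-SVP in the gas phase: the methoxy member, -18.9 kcal/mol; the acetamido member, -17.2 kcal/mol, and the ethyl member, -17.0 kcal/mol, and the chloro member, -16.6 kcal/mol, and the methylthio member, -16.6 kcal/mol, and the bromo member, -16.4 kcal/mol, about the same.

How do the two new bonds stand at the saddle point? By bond order is meant the Wiberg bond order in the IAO basis, by charge the IAO charge, at B3LYP-D3(BJ)/def2-SVP. The transition state is central in all six members. For the group joined through carbon, C4-C9 at the transition state of the ethyl member, 2.11 Å, is longer than C5-C8, 2.07 Å, and C5-C8 and C4-C9 are about equally far along at the transition state of the ethyl member. With oxygen on C4, C4-C9 at the transition state of the methoxy member, 2.27 Å, is longer than C5-C8, 1.95 Å, and at the transition state of the methoxy member, C4-C9 is less advanced than C5-C8. The two halogens give a pair of geometries: C5-C8 at the transition state of the chloro member, 2.07 Å, is shorter than C4-C9, 2.12 Å, and C5-C8 at the transition state of the bromo member, 2.07 Å, is shorter than C4-C9, 2.13 Å. For these two, C5-C8 and C4-C9 are about equally far along at the transition state of the chloro member, and C5-C8 and C4-C9 are about equally far along at the transition state of the bromo member. With sulfur on C4, C5-C8 at the transition state of the methylthio member, 1.94 Å, is shorter than C4-C9, 2.25 Å, and at the transition state of the methylthio member, C4-C9 is less advanced than C5-C8. With nitrogen on C4, C4-C9 at the transition state of the acetamido member, 2.15 Å, is longer than C5-C8, 2.04 Å.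

Next comes the charge on C4, the atom that bears the varied group. The calculation assigns a charge of 0.23 e on C4 at the transition state of the ethyl member, a charge of 0.41 e on C4 at the transition state of the methoxy member and a charge of 0.17 e on C4 at the transition state of the chloro member. Beside these stand a charge of 0.12 e on C4 at the transition state of the bromo member, a charge of 0.10 e on C4 at the transition state of the methylthio member and a charge of 0.30 e on C4 at the transition state of the acetamido member.

Does the charge on C4 at the transition state go along with the barrier?

Among the six members, in nine of the ten pairs that differ in both, the lower barrier in electronic energy above the separated molecules at ωB97M-V/def2-TZVP//B3LYP-D3(BJ)/def2-SVP in the gas phase goes with the more positive charge on C4 at the transition state, in the other one with the less positive; in one further pair the barrier differs though that charge does not.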